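Which bonds have to be made and broken in `Cl[C:6]1=[CH:2][CH2:8][CH2:5][CH:13]=[CH:10]1.Cl[C:1]#[CH:7]>>Cl[c:6]1[cH:2][cH:8][cH:5][cH:13][cH:10]1.Cl[CH:1]=[CH2:7]`? C8-H8 and C5-H5 break, while H8-C7 and H5-C1 form. The two departing hydrogens stand on neighbouring carbons, C8 and C5, of the six-membered ring of `Cl[C:6]1=[CH:2][CH2:8][CH2:5][CH:13]=[CH:10]1`, and they arrive on the two carbons of the triple bond of `[CH:7]#[C:1]Cl`, the former H8 on C7 and the former H5 on C1. The ring leaves as `Clc1ccccc1`, and the two-carbon molecule leaves as `C=CCl`. As drawn, from left to right, this step is a transfer of two hydrogens from a cyclohexadiene to an alkyne, drawn as one step.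

What has to be known next? How high is the saddle point, how far does that height differ from level to level, and does the energy between the two sides differ as well? The saddle point and the minima on both sides were optimised at B3LYP-D3(BJ)/def2-SVP; every other level below is a single point on those geometries. Here the level is B3LYP-D3(BJ)/def2-SVP in the gas phase, energies are told in electronic energy and a barrier is measured from the separated molecules, save where something else is named.

The starting figure is a barrier of 21.9 kcal/mol at B3LYP-D3(BJ)/def2-SVP in the gas phase, in electronic energy, above the separated molecules. Does that number belong to the structures or to the level? A sceptic asks again on the same geometries, one functional after another and one basis set after another. The same basis set returns a barrier of 27.1 kcal/mol at B3LYP/def2-SVP//B3LYP-D3(BJ)/def2-SVP in the gas phase, in electronic energy, above the separated molecules. A change of basis set gives a barrier of 25.4 kcal/mol at B3LYP-D3(BJ)/def2-TZVP//B3LYP-D3(BJ)/def2-SVP in the gas phase, in electronic energy, above the separated molecules. A second functional brings a barrier of 27.6 kcal/mol at ωB97X-D/def2-SVP//B3LYP-D3(BJ)/def2-SVP in the gas phase, in electronic energy, above the separated molecules. Its second basis set brings a barrier of 30.9 kcal/mol at ωB97X-D/def2-TZVP//B3LYP-D3(BJ)/def2-SVP in the gas phase, in electronic energy, above the separated molecules. Its third basis set brings a barrier of 29.8 kcal/mol at ωB97X-D/6-311+G(d,p)//B3LYP-D3(BJ)/def2-SVP in the gas phase, in electronic energy, above the separated molecules.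

Now the other end of the step: what lies between the two sides at each level? The series opens with a reaction energy of -61.1 kcal/mol at B3LYP-D3(BJ)/def2-SVP in the gas phase, in electronic energy, between the separate, relaxed molecules of the two sides. The same basis set returns a reaction energy of -61.0 kcal/mol at B3LYP/def2-SVP//B3LYP-D3(BJ)/def2-SVP in the gas phase, in electronic energy, between the separate, relaxed molecules of the two sides. A change of basis set gives a reaction energy of -60.2 kcal/mol at B3LYP-D3(BJ)/def2-TZVP//B3LYP-D3(BJ)/def2-SVP in the gas phase, in electronic energy, between the separate, relaxed molecules of the two sides. The second functional brings a reaction energy of -59.3 kcal/mol at ωB97X-D/def2-SVP//B3LYP-D3(BJ)/def2-SVP in the gas phase, in electronic energy, between the separate, relaxed molecules of the two sides. Its second basis set brings a reaction energy of -58.1 kcal/mol at ωB97X-D/def2-TZVP//B3LYP-D3(BJ)/def2-SVP in the gas phase, in electronic energy, between the separate, relaxed molecules of the two sides. Its third basis set brings a reaction energy of -58.9 kcal/mol at ωB97X-D/6-311+G(d,p)//B3LYP-D3(BJ)/def2-SVP in the gas phase, in electronic energy, between the separate, relaxed molecules of the two sides.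

How large is each difference in the barrier, counted against the level of the optimisation? Take the levels in the same order. For the first single point, going from B3LYP-D3(BJ)/def2-SVP to B3LYP/def2-SVP//B3LYP-D3(BJ)/def2-SVP, in electronic energy in the gas phase, raises the barrier, counted from the separated molecules, by 5.2 kcal/mol. For the change of basis set, going from B3LYP-D3(BJ)/def2-SVP to B3LYP-D3(BJ)/def2-TZVP//B3LYP-D3(BJ)/def2-SVP, in electronic energy in the gas phase, raises the barrier, counted from the separated molecules, by 3.5 kcal/mol. With the second functional, going from B3LYP-D3(BJ)/def2-SVP to ωB97X-D/def2-SVP//B3LYP-D3(BJ)/def2-SVP, in electronic energy in the gas phase, raises the barrier, counted from the separated molecules, by 5.7 kcal/mol. On its second basis set, going from B3LYP-D3(BJ)/def2-SVP to ωB97X-D/def2-TZVP//B3LYP-D3(BJ)/def2-SVP, in electronic energy in the gas phase, raises the barrier, counted from the separated molecules, by 9.0 kcal/mol. And on its third basis set, going from B3LYP-D3(BJ)/def2-SVP to ωB97X-D/6-311+G(d,p)//B3LYP-D3(BJ)/def2-SVP, in electronic energy in the gas phase, raises the barrier, counted from the separated molecules, by 7.9 kcal/mol.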